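Two paths leave the same starting structure, and what separates them is one choice: which hydrogen does the oxygen on selenium take? The methylene hydrogen path is drawn as `C[Se@:5](=[O:7])[C:4](C)(C)[CH2:9]Cc1ccco1>>C[Se:5][OH:7].C[C:4](C)=[CH:9]Cc1ccco1`. O7, bonded to Se5, reaches H9 on C9, the chain carbon bonded to C4. H9-O7 forms, H9-C9 breaks and C4-Se5 breaks, all in the same step. The methyl hydrogen path is drawn as `C[Se@@:5](=[O:7])[C@:4](C)(CCc1ccco1)[CH3:2]>>C[Se:5][OH:7].C[C:4](CCc1ccco1)=[CH2:2]`. Here O7 reaches H2 on C2, one of the two methyl carbons on C4. H2-O7 forms, H2-C2 breaks, and C4-Se5 breaks here too. The two paths are drawn from mirror images of the starting selenoxide, but either enantiomer can take either path.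

The bonds at selenium change in the same way on both paths, with Se5-O7 dropping from a double to a single bond, and both release `C[Se]O`. The paths differ in the carbon fragment that remains. The methylene hydrogen path leaves `C[C:4](C)=[CH:9]Cc1ccco1`, where C9-C4 rises to a double bond inside the chain. The methyl hydrogen path leaves `[CH2:2]=[C:4](C)CCc1ccco1`, where C2-C4 rises to a double bond at the end of the molecule. The furan ring plays no part in the bonds drawn as changing on either side.

That leaves three open matters. What do the changing bonds look like at each transition state? How high does each transition state stand above the common starting point? Can the calculation separate the two paths at all?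

For the discussion of bond changes, the bond orders are of Wiberg's kind, in the IAO basis, at B3LYP-D3(BJ)/def2-SVP. Start with H9 on its way from C9 to O7. The optimised structure has H9-O7 at 1.34 Å and H9-C9 at 1.28 Å and C4-Se5 at 2.57 Å at the transition state of the methylene hydrogen path. Measured between the two ends of this path, H9-O7 has made 42% of its change in bond order, and H9-C9 has made 44% of its change in bond order. Does one of the two bonds to the travelling hydrogen stand out? On this point, at the transition state of the methylene hydrogen path, H9-C9 and H9-O7 are about equally far along.

Now the same questions for H2, travelling from C2 to O7. The computed structure has H2-O7 at 1.31 Å and H2-C2 at 1.30 Å and C4-Se5 at 2.60 Å at the transition state of the methyl hydrogen path. In bond order, H2-O7 has made 45% of its change in bond order, and H2-C2 has made 47% of its change in bond order. For the two bonds to this hydrogen, at the transition state of the methyl hydrogen path, H2-C2 and H2-O7 are about equally far along. For the bond to selenium, at the transition state of the methyl hydrogen path, C4-Se5 and H2-C2 are about equally far along. Placed along their reaction coordinates, the transition state is central in both paths.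

Energies enter at this point, and what follows is electronic energy at ωB97M-V/def2-TZVP on geometries from B3LYP-D3(BJ)/def2-SVP in the gas phase, with each barrier counted from the reactant at its lowest located minimum, wherever nothing else is named. For the two transition states, the barrier in electronic energy above the reactant at its lowest located minimum at ωB97M-V/def2-TZVP//B3LYP-D3(BJ)/def2-SVP in the gas phase on the methyl hydrogen path, 25.9 kcal/mol, and that on the methylene hydrogen path, 25.4 kcal/mol, are about the same. Set side by side, the barrier in electronic energy above the reactant at its lowest located minimum at ωB97M-V/def2-TZVP//B3LYP-D3(BJ)/def2-SVP in the gas phase of the methylene hydrogen path and that of the methyl hydrogen path lie 0.5 kcal/mol apart, which counts as about the same. On the verdict, the methylene hydrogen path and the methyl hydrogen path lie too close to name a winner.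

What sets the two transition states apart? The bond to selenium is shared by both paths, and C4-Se5 is the natural place to ask. In the calculation, the two paths are about the same in the C4-Se5 distance and the share of its change in bond order that C4-Se5 has made, all at the transition state. The difference drawn in the structures lies in the carbon that gives up its hydrogen, C9 in the chain or C2 in a methyl group.

The end points come next, with the separated molecules on the product side, and the reaction energy in electronic energy between the separate, relaxed molecules of the two sides at ωB97M-V/def2-TZVP//B3LYP-D3(BJ)/def2-SVP in the gas phase on the methyl hydrogen path, 2.5 kcal/mol, and that on the methylene hydrogen path, 1.9 kcal/mol, are about the same. A second pair of barriers completes the comparison, and the barrier in electronic energy above the reactant at its lowest located minimum at B3LYP-D3(BJ)/def2-SVP in the gas phase on the methyl hydrogen path, 17.5 kcal/mol, and that on the methylene hydrogen path, 18.0 kcal/mol, are about the same.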